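Which groups sit on the atoms that react? In `O=[C:3]=[CH:7]Cl.CC(C)[CH:5]=[C:8]=O>>CC(C)[C@H:5]1[C:3](=O)[C@H:7](Cl)[C:8]1=O`, a chlorine stands on C7 and an isopropyl group on C5, and oxygen stands on C3 and on C8.

What is each molecule? The molecule with the chlorine, `O=[C:3]=[CH:7]Cl`, and the molecule with the isopropyl group, `CC(C)[CH:5]=[C:8]=O`, are both ketenes, with C3 and C8 as the central carbons of their two cumulated double bonds. The single molecule on the product side, `CC(C)[C@H]1C(=O)[C@H](Cl)C1=O`, is a four-membered carbon ring with two ketone groups.

The step drawn here, read from left to right, is a [2+2] cycloaddition of two ketenes to a cyclobutane-1,3-dione.

Which bonds are new on the product side? Two bonds form, C7-C8 and C3-C5. Each joins the substituted carbon of one ketene to the central carbon of the other.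

Which bonds change in kind? C7-C3 drops to a single bond, and C5-C8 drops to a single bond. No bond breaks as drawn, and no atom leaves either molecule.

What does the product show at C5 and C7? These two carbons share no bond with each other, and neither do C3 and C8. Each of C5 and C7 is a stereocentre in the drawn product, with its configuration specified.

The geometries, the harmonic frequencies and the energies all come from one level, B3LYP-D3(BJ)/def2-SVP in the gas phase; a reaction energy here is the product side's energy less the reactant side's, taken between the separate, relaxed molecules of the two sides; the class is one in which two molecules become one.

This step's reaction energy: -33.2 kcal/mol in electronic energy, -29.7 kcal/mol with zero-point energy; the correction is +3.5 kcal/mol.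

Every vibration keeps some energy even at absolute zero, its zero-point energy; where two molecules join, part of their translation and rotation turns into new vibrations, which add to the product side's zero-point energy.

Class aside, over 22,029 computed steps in which two molecules become one, none larger than 28 non-hydrogen atoms, the corrections centre on a median of +4.5 kcal/mol, with four in five between +3.4 kcal/mol and +5.6 kcal/mol; so a step of no known class is estimated by its electronic reaction energy plus 4.5 kcal/mol, with 1.1 kcal/mol as the margin. That margin comes from the classes counted, most of them cycloadditions, and holds less often outside them.

+3.4 kcal/mol is the median correction of 52 counted steps of this one class; four in five of them lie from +3.2 kcal/mol to +3.7 kcal/mol; the step told here stands inside that range.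

The finer rule puts the reaction energy with zero-point energy of a further step of the class at its electronic reaction energy plus 3.4 kcal/mol, margin 0.3 kcal/mol, as far as that range reaches from the median; the two margins come from how far the corrections scatter; the error of the level itself is in neither.

Here the rule by the count of molecules yields -28.7 kcal/mol and the calculation -29.7 kcal/mol: a gap of 1.0 kcal/mol, inside that rule's margin of 1.1 kcal/mol.

By the class's median, -33.2 kcal/mol plus 3.4 kcal/mol, the estimate for this step is -29.8 kcal/mol: a gap of 0.1 kcal/mol to the computed -29.7 kcal/mol, inside the class's margin of 0.3 kcal/mol; the nearer estimate is the class's.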